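`c1ccc(-[c:3]2[n:11][cH:4][cH:10][n:7][n:5]2)cc1.C[Se][CH:8]=[CH2:2]>>C[Se][C@@H:8]1[C@:3]2(c3ccccc3)[N:11]=[CH:4][C@@H:10]([N:7]=[N:5]2)[CH2:2]1`

`C[c:3]1[n:11][cH:4][cH:10][n:7][n:5]1.C[Se][CH:8]=[CH2:2]>>C[Se][C@@H:8]1[C@:3]2(C)[N:11]=[CH:4][C@@H:10]([N:7]=[N:5]2)[CH2:2]1`

The pair shown is made of two reactions of a single class: each time, from left to right as drawn, a Diels-Alder reaction of an azine with an alkene or allene.

Single change between the two structures: the group on C3, a phenyl ring in the phenyl member and a methyl group in the methyl member. Left-hand side, each time: two molecules. One is the azine, a six-membered ring of three nitrogens and three carbons, with the group as its one substituent. The other, identical in both members, is an alkene whose C8-C2 double bond carries a methylseleno group on C8.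

Right-hand side, each time: one bicyclic molecule. Note to self on the connectivity: C3 and C10 are the bridgeheads, linked through N11 and C4, through N5 and N7, and through C8 and C2.

Bond changes are identical in both members. New on the right: C3-C8 and C10-C2. Gone from the right: no bond, as drawn. C8-C2 drops to a single bond, and so do C3-N5, C3-N11, N7-C10 and C4-C10. N5-N7 rises to a double bond, and so does N11-C4.

The group sits on C3 on both sides, directly on an atom whose bonds change. On the left, C3 lies between N5 and N11 in the ring; on the right, it holds four single bonds: to the group, C8, N5 and N11.

What is compared throughout is the electronic reaction energy in the gas phase; lower means further towards the negative; at 1.0 kcal/mol or less apart, two reaction energies are too close to call; the structures of reactants and products were optimised once, at B3LYP-D3(BJ)/def2-SVP, and both levels use them; either member's reaction energy is a difference between the separate, relaxed molecules of the two sides: right-hand side less left-hand side.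

At B3LYP-D3(BJ)/def2-SVP the reaction energy of the phenyl member is -10.7 kcal/mol and that of the methyl member -14.1 kcal/mol; the difference comes to 3.4 kcal/mol, and the lower value belongs to the methyl member.

Taken at ωB97M-V/def2-TZVP, the reaction energy is -16.3 kcal/mol in the phenyl member's case and -17.3 kcal/mol in the methyl member's; neither is named as the lower, since 1.0 kcal/mol is too close to call.

Subtracting the phenyl member's reaction energy from the methyl member's gives the energy of a formal exchange: the methyl member's reaction forwards, the phenyl member's backwards.

On going from B3LYP-D3(BJ)/def2-SVP to ωB97M-V/def2-TZVP the reaction energy of the phenyl member shifts by -5.6 kcal/mol, the one of the methyl member by -3.2 kcal/mol; the difference was -3.4 kcal/mol and becomes -1.0 kcal/mol: a change of 2.4 kcal/mol.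

Within the class (319 counted pairs from 277 reactions), the median shift of a reaction energy is 3.7 kcal/mol in size, the median change of a difference 0.6 kcal/mol; eight in ten differences change by 1.2 kcal/mol or less; a lower member can be named at B3LYP-D3(BJ)/def2-SVP in 233 pairs: at ωB97M-V/def2-TZVP the same member is lower in 198, the other in 1, and the call is too close in 34; this pair was itself counted for the class.

For one more pair from the class, the difference at B3LYP-D3(BJ)/def2-SVP is kept as the estimate at ωB97M-V/def2-TZVP, with 1.2 kcal/mol either way covering eight cases out of ten; in 198 of the 233 ranked pairs the lower member stays the same; for a single reaction energy the median shift is 3.7 kcal/mol: at least twice a difference's 0.6 kcal/mol; whether either level is right in itself, these counts do not say.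

For this pair the rule is off by 2.4 kcal/mol, a miss outside the 1.2 kcal/mol that covers eight pairs in ten; the ranking that can be given at B3LYP-D3(BJ)/def2-SVP, with the methyl member lower, is too close to call at ωB97M-V/def2-TZVP.

How often such an estimate holds was counted on some computed cases of the class; for further cases it may hold less often.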